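The bonds to make and break can be read off `CCC/[CH:8]=[CH:7]/[CH2:4][N:1]=[N+:9]=[N-:6]>>CCC[C@@H:8]([CH:7]=[CH2:4])[N:6]=[N+:9]=[N-:1]`. N6-C8 forms. N1-C4 breaks. The step drawn here, read from left to right, is a [3,3]-sigmatropic shift of an allylic azide (Winstein rearrangement).

How do these two bonds lie in the reactant? The six labelled atoms form one unbranched chain: C8, C7, C4, N1, N9, N6. C8 and N6 stand at its two ends, and C4 and N1 are neighbours in its middle.

What sits at the carbon atoms? C4 is a methylene carbon with two hydrogens, joined to N1 and to C7. C7 bears one hydrogen and is doubly bonded to C8. C8 bears one hydrogen and the propyl group. The double bond is drawn trans, with the propyl group and C4 on opposite sides of it.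

What sits at the nitrogen atoms? N1 is the nitrogen bonded to carbon, N9 bears the formal positive charge, and N6, at the free end, bears the formal negative charge. Double bonds are drawn on both sides of N9, in the reactant and in the product alike.

What is new in the product? Along the carbon chain, C7-C8 drops to a single bond and C4-C7 rises to a double bond, with C4 as the methylene end of a vinyl group. C8 is now a stereocentre, drawn with one configuration, and bears hydrogen, the propyl group, the vinyl group and N6. N1 is now the free end of the azide group and bears the formal negative charge.

Electronic energies in the gas phase, barriers from the reactant at its lowest located minimum; both levels on geometries from B3LYP-D3(BJ)/def2-SVP. This step's barrier is 23.9 kcal/mol at B3LYP-D3(BJ)/def2-SVP and 26.2 kcal/mol at ωB97M-V/def2-TZVP: it moves by +2.3 kcal/mol. Its class, 54 steps computed alike, has a median of +2.5 kcal/mol for that change, with eight of ten from +2.2 kcal/mol to +3.3 kcal/mol: this step lies inside that span. What to allow for on a next step of this class computed alike: 0.8 kcal/mol around the barrier at B3LYP-D3(BJ)/def2-SVP with the class's median added, as in eight of ten or more of these steps. For this step the sum is 26.4 kcal/mol and the barrier at ωB97M-V/def2-TZVP 26.2 kcal/mol: 0.2 kcal/mol apart, within the allowance; with nothing added the two barriers lie 2.3 kcal/mol apart; this step is one of the 54 steps counted.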